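A: On seeing `C(C[CH2:5][Br:1])C[N:2](C)Cc1cc(C2CC2)n(c1)S(c1ccccc1)(=O)=O>>C1CC[CH2:5][N+:2]1(C)Cc1cn(S(=O)(c2ccccc2)=O)c(c1)C1CC1.[Br-:1]`, the forecaster reasoned that two neutral ends would become a cation and an anion. The drawing shows a ring closure in which an amine drives out bromide from its own chain.

B: What did the forecaster make of that charge separation?

A: The forecaster argued that it would make the step harder and push the transition state late, because the forming ion pair should gain stabilisation only after much charge had reached the bromine.

B: And the partners themselves?

A: The forecaster expected the primary carbon C5 to be easy to reach. The sulfonyl group should only slightly reduce the nucleophilicity of N2, since the ring and a methylene would separate them. The aryl framework might help a little with the developing charge.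

B: What about the tether?

A: The forecaster reasoned that it would force N2, C5 and the bromine away from a straight line at some cost. The leaving bromide should also stay close to the forming cation and gain attraction from it. The forecaster judged the barrier from these opposing effects.

B: And the geometry?

A: The forecaster reasoned that lateness would mean C5-Br1 strongly stretched and N2-C5 fairly short.

B: Now the calculation. What are its terms?

A: Barriers start from the minimum on the reactant side, as gas-phase electronic energy, save where noted. The origin of both energies and geometries is a neural network potential, OrbMol v2.

B: How high is the climb?

A: In the calculation this step has a 24.3 kcal/mol barrier. The blind forecast of 23.0 kcal/mol for the barrier lay 1.3 kcal/mol too low. The path began from one initial conformer.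

B: And the energy between the two sides?

A: The computed step shows a reaction energy that comes to -1.9 kcal/mol between the minima at either end, with the products together as an ion pair.

B: Now the two bonds. What do the bond orders mean here?

A: Wiberg bond orders were computed with GFN2-xTB. The saddle point carries a bond order of 0.34 for N2-C5 in the transition structure and a bond order of 0.54 for C5-Br1.

B: What is the length of the forming bond?

A: The product has an N2-C5 separation of 1.51 Å at the end of the path, and the optimised saddle point shows N2-C5 measuring 2.01 Å at the saddle. The guess of 2.05 Å for N2-C5 proved 0.04 Å too long.

B: And the bond to bromine?

A: The reactant has C5-Br1 at 1.95 Å at the path's start, and the saddle point has C5-Br1 measuring 2.50 Å at the transition state. The guess of 2.60 Å for C5-Br1 turned out 0.10 Å too long. The potential was trained to match ωB97M-V in def2-TZVPD.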